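`[N-:4]=[N+:1]=[O:7].CCC(=O)/[CH:6]=[CH:3]\C>>CCC(=O)[C@H:6]1[N:4]=[N:1][O:7][C@H:3]1C`

`[N-:4]=[N+:1]=[O:7].C/[CH:3]=[CH:6]\CC#N>>C[C@H:3]1[O:7][N:1]=[N:4][C@H:6]1CC#N`

The two reactions shown share their class: either one, taken from left to right as drawn, is a 1,3-dipolar cycloaddition of nitrous oxide to an alkene.

One group separates the two structures: C6 carries a propanoyl group in the propanoyl member and a cyanomethyl group in the cyanomethyl member. On the left-hand side of each reaction stand two separate molecules: nitrous oxide, with the chain N4, N1, O7, and an open-chain alkene with the double bond C3-C6. On the right-hand side stands one molecule, whose five-membered ring runs C3, O7, N1, N4, C6 and back to C3. The right-hand side has two bonds that the left-hand side has not: O7-C3 and N4-C6. No connection between two atoms is gone; C3-C6 drops to a single bond, and O7-N1 drops to a single bond as well. The formal charges on N4 and N1 are absent from the right-hand side. The changed group stands on C6 on both sides, on an atom whose bonds change: an alkene carbon on the left-hand side, a ring carbon bonded to N4 on the right-hand side. In the propanoyl member its carbonyl carbon is the atom attached to C6; in the cyanomethyl member its methylene carbon is, and the cyano group is attached to that methylene carbon.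

The four reaction energies are electronic energies, computed for the gas phase; which member has the lower, that is the more negative, reaction energy is said only for differences above 1.0 kcal/mol; the same structures, those optimised at B3LYP-D3(BJ)/def2-SVP, are used at both levels; one definition serves both members: right-hand side less left-hand side, taken between the separate, relaxed molecules of the two sides. At B3LYP-D3(BJ)/def2-SVP the reaction energy of the propanoyl member is -4.7 kcal/mol and that of the cyanomethyl member -8.6 kcal/mol, so that the cyanomethyl member lies 3.9 kcal/mol lower. The propanoyl member has a reaction energy of -1.4 kcal/mol at B3LYP-D3(BJ)/def2-TZVP, the cyanomethyl member one of -4.8 kcal/mol: a difference of 3.4 kcal/mol, and the cyanomethyl member lies lower. On paper, the cyanomethyl member's reaction forwards and the propanoyl member's backwards add up to an exchange, whose energy is the cyanomethyl member's reaction energy less the propanoyl member's. Putting B3LYP-D3(BJ)/def2-TZVP in place of B3LYP-D3(BJ)/def2-SVP shifts the propanoyl member's reaction energy by +3.3 kcal/mol and the cyanomethyl member's by +3.8 kcal/mol; with its sign, the difference is -3.9 kcal/mol before and -3.4 kcal/mol after the change, 0.5 kcal/mol apart. Within the class (245 counted pairs from 216 reactions), 0.4 kcal/mol is the median size of a difference's change, 3.9 kcal/mol that of a reaction energy's shift; in eight pairs out of ten the change is 0.8 kcal/mol or less; for the 179 pairs that can be ranked at B3LYP-D3(BJ)/def2-SVP, the ranking at B3LYP-D3(BJ)/def2-TZVP is the same in 162, reversed in none and too close to call in 17; this pair is one of the pairs counted for the class. Looking ahead to the next pair of this class, the difference at B3LYP-D3(BJ)/def2-SVP serves as the estimate at B3LYP-D3(BJ)/def2-TZVP, to within 0.8 kcal/mol eight times out of ten; of the 179 ranked pairs the ranking survives in 162; one reaction energy alone shifts by 3.9 kcal/mol in the median, at least double the 0.4 kcal/mol of a difference; what is measured is the change of level, not the error of either level. In this pair the difference changes by 0.5 kcal/mol, within the rule's 0.8 kcal/mol; the ranking is the same both times: the cyanomethyl member lies lower at B3LYP-D3(BJ)/def2-SVP and at B3LYP-D3(BJ)/def2-TZVP.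

How often such an estimate holds was counted on some computed cases of the class; for further cases it may hold less often.

With the geometries unchanged, a better level, ωB97M-V/def2-TZVP, gives reaction energies of -10.7 kcal/mol for the propanoyl member and -13.3 kcal/mol for the cyanomethyl member.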